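How far along its path does the saddle point of this step lie, and does the step go with its class?

Let us begin at the reacting atoms, with what the drawing itself carries. On one side stands `C=CC[N+:2](=[CH2:5])[O-:3]`. Its N2 bears a formal positive charge and has three neighbours: the methylene end C5, joined by a double bond; O3, which bears a formal negative charge, joined by a single bond; and an allyl group. That allyl group sits directly on N2, and so next to both C5 and O3, with its own carbon-carbon double bond one methylene group away from N2. C5 carries two hydrogen atoms and O3 carries nothing beyond N2.

On the other side stands `Br[C:6]#[CH:9]`. Its two carbons, C6 and C9, are joined by a triple bond. C6 bears a bromine atom and C9 bears a hydrogen atom, so the two ends of this alkyne differ. The two molecules give `C=CC[N:2]1[CH2:5][C:6](Br)=[CH:9][O:3]1`.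

The step drawn here, read from left to right, is a 1,3-dipolar cycloaddition of a nitrone to an alkyne.

Now follow the atoms from left to right. The methylene end C5 becomes attached to C6, the carbon with the bromine: C5-C6 forms. At the other end O3 becomes attached to C9, the carbon with the hydrogen: O3-C9 forms. Those are the two new bonds, and the drawing shows none broken outright. C5-N2 drops to a single bond. C6-C9, a triple bond on the left, is a double bond on the right, and it keeps its bromine and its hydrogen. N2-O3 is drawn single on both sides.

In the product, N2, C5, C6, C9 and O3 make up a five-membered ring, and neither N2 nor O3 bears a formal charge any more. The allyl group stays on N2, and its double bond is drawn unchanged. C5 is now a methylene group between N2 and C6.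

Between these two structures lies the saddle point, where the reacting atoms form a ring of five atoms. The path was followed from there down to both ends, and C5-C6 and O3-C9 are the two bonds to place along it.

How far a bond has come means the share that it has made of its change in Wiberg bond order between the path's two ends; energies are electronic, at B3LYP-D3(BJ)/def2-SVP, in the gas phase, counted from the complex of the two partners. The barrier comes to 14.8 kcal/mol, the reaction energy to -47.8 kcal/mol. The saddle point in numbers: C5-C6 2.20 Å (bond order 0.32) and O3-C9 2.17 Å (bond order 0.29). At the saddle point the two forming bonds have come 29% of their way on the mean; its class, 223 steps computed alike, has a median of 31%, with eight of ten from 28% to 33%: this step lies at the lower edge of that span. Halved at the median of their reaction energies, -43.3 kcal/mol, these steps show a median of 29% at the saddle points of the more downhill half and of 32% in the other half: in this class the bonds have come less far at the saddle points of the more downhill steps; this step is of the more downhill half. Three classes computed alike, in the order of their median reaction energies, each with that median and with the median of how far the bonds have come at its saddle points: this step's own class, 223 steps: -43.3 kcal/mol, 31%; 120 steps of the kind a propargyl Claisen-type [3,3]-sigmatropic rearrangement to an allene: -24.9 kcal/mol, 38%; 128 steps of the kind a loss of dihydrogen from a five-membered ring (a 1,4-elimination across the ring): +10.1 kcal/mol, 47%.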